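Question: for the ring closure `N#CC[N:3]=[N+:6]=[N-:7].CC(=O)[C:4]#[CH:5]>>CC(=O)[c:4]1[n:3](CC#N)[n:6][n:7][cH:5]1`, how high is the barrier, and how far does the number differ from one level of theory to another on one set of optimised structures?

Answer. Start with the groups on the reacting atoms. In the azide `N#CC[N:3]=[N+:6]=[N-:7]`, N3 carries a methylene group that bears a cyano group; N6 is the central nitrogen with the formal positive charge, and N7 is the terminal nitrogen with the formal negative charge. In the alkyne `CC(=O)[C:4]#[CH:5]`, C4 carries the acetyl group and C5 carries only a hydrogen. The product `CC(=O)[c:4]1[n:3](CC#N)[n:6][n:7][cH:5]1` holds a five-membered ring made of three nitrogen atoms and two carbon atoms, with the acetyl group and the cyanomethyl group on neighbouring ring atoms. Two bonds form: N3-C4 is a new bond between the substituted nitrogen and the acetyl-bearing carbon, and N7-C5 is a new bond between the terminal nitrogen and the carbon that bears the hydrogen. No bond is broken outright.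

What does it cost to bring the two molecules to the saddle point, and what is given back once the ring is closed? For the convention of the energies, the level is B3LYP-D3(BJ)/def2-SVP in the gas phase and the energies are given in electronic energy, unless something else is named; a barrier is counted from the separated molecules. The saddle point and the minima on both sides were optimised at that level; all other levels are single points on those structures. The optimisation itself yields a barrier of 7.7 kcal/mol in electronic energy above the separated molecules at B3LYP-D3(BJ)/def2-SVP in the gas phase. For the whole step it arrives at a reaction energy in electronic energy between the separate, relaxed molecules of the two sides at B3LYP-D3(BJ)/def2-SVP in the gas phase that comes to -80.5 kcal/mol.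

What do the other levels make of the same step? Take the one with the same basis set as the geometry before the others. There the calculation gives a barrier of 11.7 kcal/mol in electronic energy above the separated molecules at ωB97X-D/def2-SVP//B3LYP-D3(BJ)/def2-SVP in the gas phase. As for the shift, set against B3LYP-D3(BJ)/def2-SVP, ωB97X-D/def2-SVP//B3LYP-D3(BJ)/def2-SVP raises the barrier, counted from the separated molecules, by 4.0 kcal/mol, both in electronic energy in the gas phase. Beside it stands a reaction energy in electronic energy between the separate, relaxed molecules of the two sides at ωB97X-D/def2-SVP//B3LYP-D3(BJ)/def2-SVP in the gas phase that comes to -86.6 kcal/mol.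

Next come the three levels with the other basis set, one after another. The single points of the next level lead to a barrier of 11.6 kcal/mol in electronic energy above the separated molecules at PBE0-D3(BJ)/def2-TZVP//B3LYP-D3(BJ)/def2-SVP in the gas phase. Set against B3LYP-D3(BJ)/def2-SVP, PBE0-D3(BJ)/def2-TZVP//B3LYP-D3(BJ)/def2-SVP raises the barrier, counted from the separated molecules, by 4.0 kcal/mol, both in electronic energy in the gas phase. The ring closure comes with a reaction energy in electronic energy between the separate, relaxed molecules of the two sides at PBE0-D3(BJ)/def2-TZVP//B3LYP-D3(BJ)/def2-SVP in the gas phase that comes to -82.3 kcal/mol.

The following level finds a barrier of 16.4 kcal/mol in electronic energy above the separated molecules at M06-2X/def2-TZVP//B3LYP-D3(BJ)/def2-SVP in the gas phase. Set against B3LYP-D3(BJ)/def2-SVP, M06-2X/def2-TZVP//B3LYP-D3(BJ)/def2-SVP raises the barrier, counted from the separated molecules, by 8.7 kcal/mol, both in electronic energy in the gas phase. Its companion number is a reaction energy in electronic energy between the separate, relaxed molecules of the two sides at M06-2X/def2-TZVP//B3LYP-D3(BJ)/def2-SVP in the gas phase that comes to -76.0 kcal/mol.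

One level remains, and it has a barrier of 14.1 kcal/mol in electronic energy above the separated molecules at ωB97M-V/def2-TZVP//B3LYP-D3(BJ)/def2-SVP in the gas phase. For the step as a whole it returns a reaction energy in electronic energy between the separate, relaxed molecules of the two sides at ωB97M-V/def2-TZVP//B3LYP-D3(BJ)/def2-SVP in the gas phase that comes to -78.8 kcal/mol. In the comparison, set against B3LYP-D3(BJ)/def2-SVP, ωB97M-V/def2-TZVP//B3LYP-D3(BJ)/def2-SVP raises the barrier, counted from the separated molecules, by 6.5 kcal/mol, both in electronic energy in the gas phase.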